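`CC(C)C[C:3](=[O:6])[SiH3:5]`

The bonds to be made and broken are the ones around C3, O6 and Si5 in `CC(C)C[C:3](=[O:6])[SiH3:5]>>CC(C)C[C:3][O:6][SiH3:5]`. As drawn, from left to right, this step is a 1,2-shift of silicon from carbon to oxygen in an acylsilane. Which bonds are they? Si5-O6 forms and Si5-C3 breaks, and C3-O6 drops to a single bond. What do you have on the left? C3 is a carbonyl carbon, double-bonded to O6, and it carries a silyl group through Si5 and an isobutyl group through that group's methylene carbon. Si5 bears three hydrogens besides its bond to C3. And on the right? Count the bonds at C3: you find two, one to the methylene carbon and one to O6, with no hydrogen on C3. You are looking at a neutral carbene carbon, as drawn. O6 has two neighbours there, C3 and Si5. As its zero a barrier has the reactant at its lowest located minimum; a solvent model enters by single points alone, on the geometries optimised in the gas phase; the level is B3LYP-D3(BJ)/def2-SVP throughout, and the kind of energy is electronic. The barrier of this step is 37.2 kcal/mol in the gas phase, 38.2 kcal/mol in a conductor-like polarizable continuum model of acetonitrile; the shift with the change of medium is +1.0 kcal/mol. Among the steps counted for the class, 105 in all, the same change of medium shifts the barrier by +1.0 kcal/mol in the median, and by +0.2 kcal/mol to +1.7 kcal/mol in eight of ten; this step, itself counted, lies within that span. With a further step of the class in view, the barrier in the gas phase plus 1.0 kcal/mol serves as the estimate of the one in the conductor-like model of acetonitrile; the margin that goes with the estimate is 0.8 kcal/mol, the span's greatest distance from the median; what the margin covers is the shift's spread among the counted steps, not a model's error; the margin of this class is larger than half of its median shift (0.8 kcal/mol against 1.0 kcal/mol): in eight of ten counted steps the barrier shifts the same way, by +0.2 kcal/mol at one end and +1.7 kcal/mol at the other. Put to this step, the rule gives 37.2 kcal/mol plus 1.0 kcal/mol, or 38.2 kcal/mol: to the tenth the barrier computed in the conductor-like model of acetonitrile; had nothing been added, 1.0 kcal/mol would lie between the two. With the geometries unchanged, a better level, ωB97M-V/def2-TZVP, gives this step a gas-phase barrier of 29.6 kcal/mol.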